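Sulfine step, as drawn: `CC(C)/[CH:9]=[S+:1]/[O-:8].FC(F)(F)[CH:5]=[CH2:3]>>CC(C)[C@@H:9]1[S:1][O:8][CH2:3][C@H:5]1C(F)(F)F`

Two bonds to make: C9-C5 and O8-C3. Nothing has to break outright. C9-S1 drops to a single bond, and C5-C3 drops to a single bond. S1-O8 is drawn single on both sides of the arrow, and I leave it there for now.

Reading the partners. In `CC(C)/[CH:9]=[S+:1]/[O-:8]`, C9 carries one hydrogen and the isopropyl group and is double-bonded to S1; S1 has the formal plus charge and O8 the formal minus charge. In `[CH2:3]=[CH:5]C(F)(F)F`, C5 carries the trifluoromethyl group and C3 is the methylene end. The carbon end of the sulfine goes to C5, and its oxygen end goes to C3. The drawn product `CC(C)[C@@H:9]1[S:1][O:8][CH2:3][C@H:5]1C(F)(F)F` has a five-membered ring, running C9, S1, O8, C3, C5 and back to C9. The isopropyl group stays on C9 and the trifluoromethyl group stays on C5, and these two are neighbouring ring atoms.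

As drawn, from left to right, this step is a 1,3-dipolar cycloaddition of a sulfine (a thiocarbonyl oxide) to an alkene.

At the transition state the reacting atoms form a ring of five atoms, and the arrangement is exo.

Questions to carry along the path. Where does the transition state lie? How high is it? Does the path run in one stage or in more? Do the two new bonds change together or one after the other?

Conventions next, for my later self. What follows is electronic energy at B3LYP-D3(BJ)/def2-SVP in the gas phase wherever nothing else is named, with each barrier counted from the complex of the two partners. Charges are IAO charges and bond orders are Wiberg bond orders in the IAO basis.

Start from the reactant end. The pairs to look at are C9 with C5, and O8 with C3. 2% into the stretch of the path in which the bonds change, the electronic energy at B3LYP-D3(BJ)/def2-SVP in the gas phase stands at 5.5 kcal/mol above the complex of the two partners; C9-C5 is 2.80 Å long (bond order 0.05), O8-C3 is 2.54 Å long (0.07).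

Now the top of the climb, and where it lies. The transition state comes at 50% of the stretch of the path in which the bonds change. Measured by the bonds, judged by how far the bond changes have come, the transition state is early. As for its height, the calculation gives a barrier of 14.9 kcal/mol in electronic energy above the complex of the two partners at B3LYP-D3(BJ)/def2-SVP in the gas phase. Right beside it stands a barrier of 23.5 kcal/mol in electronic energy above the complex of the two partners at ωB97M-V/def2-TZVP//B3LYP-D3(BJ)/def2-SVP in the gas phase.

What about the pair of new bonds at that saddle point? At the transition state, O8-C3 and C9-C5 are about equally far along. Each bond also has its own midpoint on the stretch. O8-C3 is half changed at 57% of the stretch of the path in which the bonds change; C9-C5 is half changed at 60% of that stretch. As for the energy profile, the path runs in one stage.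

Now the two new bonds once more, on the product side of the saddle point. 98% into the stretch of the path in which the bonds change, the electronic energy at B3LYP-D3(BJ)/def2-SVP in the gas phase stands at 20.3 kcal/mol below the complex of the two partners; C9-C5 is 1.78 Å long (bond order 0.90), O8-C3 is 1.48 Å long (0.94). At 98% of that stretch the path is not yet at its end: the energy there lies 17.8 kcal/mol above the minimum at the product end of the path. The path has a reaction energy in electronic energy between the minima at the two ends of the path at B3LYP-D3(BJ)/def2-SVP in the gas phase that comes to -38.1 kcal/mol. Oxidised sulfur needs a larger basis than def2-SVP. This step's reaction energy is better taken from ωB97M-V/def2-TZVP, which on the same geometries gives -32.2 kcal/mol.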